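`O=c1o[cH:7][cH:4][cH:1][cH:5]1.C1CC1[CH:2]=[CH2:3]>>O=C1O[C@@H:7]2[CH:4]=[CH:1][C@H:5]1[C@@H:2](C1CC1)[CH2:3]2`

`O=c1o[cH:7][cH:4][cH:1][cH:5]1.c1coc([CH:2]=[CH2:3])c1>>O=C1O[C@@H:7]2[CH:4]=[CH:1][C@H:5]1[C@@H:2](c1ccco1)[CH2:3]2`

The two reactions drawn here belong to one class: read from left to right, each is a Diels-Alder reaction of a 2-pyrone with an alkene.

In the cyclopropyl member and the 2-furyl member alike, the diene is the same pyrone: a six-membered ring of one oxygen and five carbons, with a carbonyl group on the carbon next to the ring oxygen. Going round from the carbonyl carbon, the ring runs through C5, C1, C4, C7 and then the ring oxygen, with double bonds drawn at C5-C1 and C4-C7. The diene ends are C5, bonded to the carbonyl carbon, and C7, bonded to the ring oxygen. The partner in each member is an alkene with the double bond C2-C3, and C3 is a methylene end. In both reactions two bonds form, C5-C2 and C7-C3, and no bond breaks. C2-C3, C5-C1 and C4-C7 each drop to a single bond, and C1-C4 rises to a double bond. The one group that is changed stands on C2: a cyclopropyl ring in the cyclopropyl member, a 2-furyl ring in the 2-furyl member. It therefore sits directly on an atom that forms a new bond. Each product is a bicyclic lactone in which three two-atom bridges link C5 and C7: the lactone unit, C1-C4 and C2-C3.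

The two barriers have the same kind of zero: the separated molecules; both kinds of energy are computed on one set of geometries, optimised at B3LYP-D3(BJ)/def2-SVP, with the harmonic frequencies from there; a gap is called only where it is larger than 1.0 kcal/mol; the barriers are given at B3LYP-D3(BJ)/def2-SVP, in the gas phase, all of them; a zero-point-corrected energy holds the electronic energy and the zero-point energy of the harmonic vibrations.

The cyclopropyl member comes to a barrier of 16.4 kcal/mol in electronic energy, the 2-furyl member to one of 14.3 kcal/mol; the 2-furyl member's is the lower by 2.1 kcal/mol.

In the zero-point-corrected energy the calculation gives 17.9 kcal/mol for the cyclopropyl member and 15.5 kcal/mol for the 2-furyl member; the gap is 2.4 kcal/mol, and the lower barrier is the 2-furyl member's.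

The change from electronic energy to the zero-point-corrected energy moves the cyclopropyl member's barrier by +1.5 kcal/mol and the 2-furyl member's by +1.2 kcal/mol: the gap (the 2-furyl member's barrier less the cyclopropyl member's) goes from -2.1 kcal/mol to -2.4 kcal/mol and so moves by 0.3 kcal/mol.

Among 178 counted pairs that 125 reactions of the class form, a gap moves by 0.1 kcal/mol in the median where a barrier moves by 1.5 kcal/mol (sizes alone), and by 0.2 kcal/mol or less in eight pairs of ten; 128 of the pairs have a gap that is called in electronic energy: in the zero-point-corrected energy the order is kept in 126 of these, turned round in none and too close to call in 2; the count takes in this pair too.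

Turning to a further pair of the class, take the gap in electronic energy as the estimate of the gap in the zero-point-corrected energy, usually to within 0.2 kcal/mol; the barriers themselves move at least twice as far: 1.5 kcal/mol in the median against 0.1 kcal/mol; these numbers leave aside how near the harmonic treatment comes to the truth.

With 0.3 kcal/mol, the move of this pair's gap lies beyond the allowance of 0.2 kcal/mol; and the order stands: the lower barrier is the 2-furyl member's in electronic energy and in the zero-point-corrected energy.

How often such an estimate holds was counted on some computed cases of the class; for further cases it may hold less often.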